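`C[C:7]#[N+:2][O-:5].C/[CH:3]=[N:9]/c1ccccc1`

Question: when the two molecules below combine, which atoms become bonded, which bonds change, and what barrier stands in the way?

A methyl group sits on C7 of `C[C:7]#[N+:2][O-:5]`, a carbon joined to N2 by a triple bond; N2 carries a formal positive charge, and O5, the terminal oxygen on N2, carries a formal negative charge. In `C/[CH:3]=[N:9]/c1ccccc1`, C3 bears a methyl group and a hydrogen, and a double bond joins C3 to N9, which bears a phenyl ring. The two molecules combine to `C[C:7]1=[N:2][O:5][C@H:3](C)[N:9]1c1ccccc1`. The step drawn here, read from left to right, is a 1,3-dipolar cycloaddition of a nitrile oxide to an imine.

The chain C7, N2, O5 of the first molecule has a carbon at one end and an oxygen at the other. The second molecule offers the two atoms of its double bond, C3 and N9. Each end of the chain is paired with one of these atoms: the carbon C7 with the nitrogen N9, and the oxygen O5 with the carbon C3. Two bonds form: C7-N9 forms and O5-C3 forms. C7-N2 is drawn as a triple bond on the left and as a double bond on the right. N9-C3 drops to a single bond. No atom leaves, and no hydrogen changes its place.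

The two new bonds close a ring of five atoms, which holds C7, N2, O5, C3 and N9. C7 now bears its methyl group, a double bond to N2 and a single bond to N9. N9 now bears three single bonds, one of them to the phenyl ring. C3 now bears O5, N9, a methyl group and a hydrogen, and it is drawn as a stereocentre of one configuration. The formal charges on N2 and O5 are gone.

Counted from the separated molecules; in this class two molecules meet at the saddle point; all at B3LYP-D3(BJ)/def2-SVP in the gas phase, the geometries and harmonic frequencies too. Added here is the change in zero-point energy, the energy that a molecule's vibrations keep even at absolute zero. A correction of +1.1 kcal/mol leads from 5.5 kcal/mol in electronic energy to 6.6 kcal/mol with zero-point energy. In the 57 reactions counted for this class the median correction is +0.8 kcal/mol, four in five from +0.5 kcal/mol to +1.4 kcal/mol. Among these reactions a correction of +0.8 kcal/mol brought the electronic barrier to the one with zero-point energy, within a margin of 0.6 kcal/mol, in at least four cases in five. Here: 5.5 kcal/mol plus 0.8 kcal/mol makes 6.3 kcal/mol, against 6.6 kcal/mol computed: 0.3 kcal/mol apart, inside the margin.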